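Which bonds have to be made and broken in `COC(=O)[N-:2]/[N+:4](C)=[N:8]/C.c1csc([C:5]#[CH:9])c1>>COC(=O)[N:2]1[N:4](C)[N:8](C)[C:5](c2cccs2)=[CH:9]1`? N8-C5 and N2-C9 are the two new bonds, and they tie the two ends of the chain N2, N4, N8 to the two carbons of the triple bond. The step drawn here, read from left to right, is a 1,3-dipolar cycloaddition of an azimine to an alkyne. What exactly does the drawing demand of each atom? N2 carries the methoxycarbonyl group and a formal negative charge, N4 carries a methyl group and a formal positive charge, and N8 carries the other methyl group. C5 bears the thiophene ring and C9 its hydrogen, so the drawing joins the methylated end of the chain to the carbon with the ring. N8-N4 is drawn double on the left and drops to a single bond. C5-C9 is drawn triple on the left and double on the right.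

What must be settled before any energy can be trusted as a statement about this step? First, where the structures come from. The saddle point and the minima on both sides were optimised at B3LYP-D3(BJ)/def2-SVP, and at that saddle point the reacting atoms form a ring of five atoms. Every other level below is a single point on those geometries. So three questions stay open. How high is the barrier at the level of the geometry? How much energy separates the two sides? And how far do those two numbers differ from one level to the next?

The level is B3LYP-D3(BJ)/def2-SVP in the gas phase and the energies are given in electronic energy, unless something else is named; a barrier is counted from the separated molecules. On this footing the calculation finds a 4.3 kcal/mol barrier in electronic energy above the separated molecules at B3LYP-D3(BJ)/def2-SVP in the gas phase. The whole step comes with a reaction energy of -66.1 kcal/mol in electronic energy between the separate, relaxed molecules of the two sides at B3LYP-D3(BJ)/def2-SVP in the gas phase.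

A barrier is always a barrier at some level, and a sceptic asks for the next one. Take the basis set: what does B3LYP-D3(BJ)/def2-TZVP give on the geometries already in hand? On those geometries it yields a 9.7 kcal/mol barrier in electronic energy above the separated molecules at B3LYP-D3(BJ)/def2-TZVP//B3LYP-D3(BJ)/def2-SVP in the gas phase. For the two sides it brings a reaction energy of -56.6 kcal/mol in electronic energy between the separate, relaxed molecules of the two sides at B3LYP-D3(BJ)/def2-TZVP//B3LYP-D3(BJ)/def2-SVP in the gas phase. Set against B3LYP-D3(BJ)/def2-SVP, B3LYP-D3(BJ)/def2-TZVP//B3LYP-D3(BJ)/def2-SVP raises the barrier, counted from the separated molecules, by 5.4 kcal/mol, both in electronic energy in the gas phase.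

Now the other functionals, each with the small basis set again. What does PBE0-D3(BJ)/def2-SVP make of this saddle point? On the same geometries it comes out with a 3.0 kcal/mol barrier in electronic energy above the separated molecules at PBE0-D3(BJ)/def2-SVP//B3LYP-D3(BJ)/def2-SVP in the gas phase. The step then carries a reaction energy of -74.8 kcal/mol in electronic energy between the separate, relaxed molecules of the two sides at PBE0-D3(BJ)/def2-SVP//B3LYP-D3(BJ)/def2-SVP in the gas phase. Set against B3LYP-D3(BJ)/def2-SVP, PBE0-D3(BJ)/def2-SVP//B3LYP-D3(BJ)/def2-SVP lowers the barrier, counted from the separated molecules, by 1.3 kcal/mol, both in electronic energy in the gas phase.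

There remains ωB97X-D/def2-SVP: what does it give for the same saddle point? Here the calculation arrives at a 7.4 kcal/mol barrier in electronic energy above the separated molecules at ωB97X-D/def2-SVP//B3LYP-D3(BJ)/def2-SVP in the gas phase. Between the two sides stands a reaction energy of -72.3 kcal/mol in electronic energy between the separate, relaxed molecules of the two sides at ωB97X-D/def2-SVP//B3LYP-D3(BJ)/def2-SVP in the gas phase. Set against B3LYP-D3(BJ)/def2-SVP, ωB97X-D/def2-SVP//B3LYP-D3(BJ)/def2-SVP raises the barrier, counted from the separated molecules, by 3.1 kcal/mol, both in electronic energy in the gas phase.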